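`[CoH:1]<-1(<-[C-]#[O+])(<-[P:4](C)(C)C)(<-[CH:6](C[C@@H]2C(=O)OC[C@H]2NCc2ccccc2)=[CH2:3]1)<-[C-:5]#[O+]`

The organic partner is a five-membered lactone with a benzylamino group on one ring carbon and an allyl group on the neighbouring ring carbon, and the terminal alkene C6-C3 of that allyl group sits side-on on cobalt Co1. The step is drawn here: `[CoH:1]<-1(<-[C-]#[O+])(<-[P:4](C)(C)C)(<-[CH:6](C[C@@H]2C(=O)OC[C@H]2NCc2ccccc2)=[CH2:3]1)<-[C-:5]#[O+]>>[Co:1]([CH2:3][CH2:6]C[C@@H]1C(=O)OC[C@H]1NCc1ccccc1)(<-[C-:5]#[O+])(<-[C-]#[O+])<-[P:4](C)(C)C`

In the starting complex Co1 bears trimethylphosphine and two carbon monoxide ligands, and H1 is bonded to the same metal as a hydride. The alkene starts lined up with the bond from Co1 to H1. At the start P4 stands opposite H1 on Co1, and at the end it still stands opposite H1. What happens here is a hydride shift from cobalt to the inner carbon of a bound alkene. Which carbon takes H1? C6-H1 forms, and Co1-H1 and Co1-C6 pass into an agostic contact. In the end structure of the drawing, C3 is an alkyl carbon bonded to Co1, and a propyl chain joins Co1 to the lactone, whose ring and benzylamino group stay as drawn on both sides of the step. Both energies and geometries come from OrbMol v2, which is a neural network potential; OrbMol v2 was fitted to ωB97M-V/def2-TZVPD, and a small network trained at this level on like steps corrected energies and geometries alike. All three points were calculated with paired spins, as a singlet.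

The forecaster saw the structures, the type of step, the method and a remark on the start, and no number. The forecaster took H1 to lie in the plane of the side-on alkene and reasoned that it would migrate to the internal carbon C6, while the terminal carbon C3 stayed on cobalt as the alkyl carbon. It judged the shift pre-aligned, with little reorganisation needed, and reasoned that the nondirectional orbital of hydrogen made such shifts easy on a late metal, which led it to expect a low barrier. It expected the carbon monoxide ligands to withdraw electron density and make the alkene more receptive, and the phosphine to push density toward the metal and weaken Co1-H1 somewhat. It allowed mild strain from the substituent on C6, which made that carbon a little less accessible, but it treated the lactone and benzylamine groups as spectators far from the metal. It reasoned that the product held fewer electrons at the metal, with only a hydrogen leaning toward the vacant site to offer some stabilisation. It weighed a strong carbon-hydrogen bond and a metal-alkyl bond against the lost metal-hydride bond and alkene pi bond, and it expected mild exothermicity, the unsaturated metal giving back part of the gain. From a modestly downhill step, it expected a saddle point somewhat early to central, with Co1-H1 stretched only slightly and C6-H1 still long.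

The zero is the starting minimum, with gas-phase electronic energy. The calculation shows a climb of 1.6 kcal/mol to the saddle point. The barrier is that of one initial conformer. The forecast of 8.0 kcal/mol for the barrier ended up 6.4 kcal/mol too high. The step ends 2.6 kcal/mol below its start, and the end structure faces a barrier of 4.2 kcal/mol for the way back. On end minus start the forecaster said -6.0 kcal/mol, which is 3.4 kcal/mol too low. One barrier of the step, forward or back, is near the method's error.

Where along the path does the saddle point lie? C6-H1 is 1.66 Å at the transition state and 1.21 Å after the step. On C6-H1 in the transition state the forecaster named 1.62 Å, which is 0.04 Å too short. Co1-H1 passes from 1.48 Å through 1.49 Å at the transition state to 1.66 Å. On Co1-H1 at the saddle the forecaster gave 1.52 Å, which is 0.03 Å too long. Co1-C6 is 2.13 Å at the saddle, against 2.19 Å before the step and 2.16 Å after the step. C6-C3 stands at 1.40 Å at the transition state, against 1.37 Å before the step and 1.48 Å after the step. Co1-C3 moves from 2.08 Å at the transition state to 1.97 Å after the step. The angle C3-Co1-H1 measures 90° in the transition structure. Before the step Co1-P4 is 2.18 Å, at the saddle point 2.16 Å, after the step 2.12 Å. Co1-C5 passes from 1.76 Å before the step to 1.77 Å at the saddle point and to 1.81 Å after the step. At the end H1 and C6 are held by Co1 in an agostic contact, which the drawing omits. Electronic energies contain no zero-point energy, and a hydrogen moves in this step. One arrangement of the ligands was computed. No other reactive group of the molecule was tried. The calculation did not choose which carbon ends on cobalt; the drawing set it.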